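How high is the barrier when the two pyridine rings of this compound turn past each other? Take the drawing first: `[c:2]1([Cl:1])[c:6](-[c:9]2[n:4]cc(C)c[c:8]2[CH3:5])[cH:7]c(N2CCn3cc(C(N4CCCC4)=O)nc3C2)nc1`. The moving part is the bond C6-C9, the single link between the rings. The ring holding C6 carries, on its far side, a nitrogen in a saturated ring fused to an imidazole, and that imidazole bears a pyrrolidine amide. The ring holding C9 carries a methyl group on its far side. The motion is the passage of two linked aromatic rings through one plane. Of the four atoms beside the axis, C7 bears a hydrogen, C2 bears a chlorine, N4 is bare and C8 bears a methyl group. In the flat form C2 lines up with N4, and C7 with C8. A neural network potential named OrbMol v2 provided structures and energies.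

The forecaster pictured the rings lying flat and looked at what each edge had to endure. On one edge the chlorine sat against the lone pair of N4, a contact judged mild in steric terms but electrostatically unfavourable, with two electron-rich regions facing each other. On the other edge H7 pressed into the methyl on C8, a real steric clash of the kind found in a biaryl with a single ortho methyl group, and this was taken as the main cost. Both edges pushed at once, so opening the angles on one side could not relieve the other, and the forecaster thought the rings would have to bend a little. Some of the cost was expected back from conjugation at the flat point, mistakenly thought to be helped a little by donation from the amino group (which is meta to C6, so its lone pair is not conjugated across the link), and an allowance for the chlorine and nitrogen contact went on top. This pairing looked like the easier of the flat passages, the alternative forcing chlorine against the methyl. At the start the forecaster pictured the rings well twisted by the chlorine and methyl, yet short of perpendicular, the nitrogen side being small and some conjugation surviving.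

The potential was fitted to ωB97M-V/def2-TZVPD. Take the shape first. The angle between the two ring planes goes from about 70° at the start to 1° at the transition state and to about 70° at the end. The guess for the twist at the start, 71°, lay about 1° too wide. The two edges come next. On the edge where C2 faces N4, the closest contact at the saddle point is Cl1···N4 at 2.83 Å. Where C7 passes C8, H7···H5 closes to 1.93 Å at the saddle point. The dihedral angle C2-C6-C9-C8 is -178° in the transition structure. The link itself and one angle beside it complete the picture. C6-C9 is 1.49 Å at the start, 1.50 Å at the saddle point and 1.49 Å at the end. The angle C7-C6-C9 passes from 120° at the start to 121° in the transition structure and to 120° at the end. Now for the cost. The zero is the first minimum, with gas-phase electronic energy. The turn carries a barrier of 12.2 kcal/mol. The path was followed from a single starting conformer. The guess for the barrier, 11.0 kcal/mol, ended up 1.2 kcal/mol too low. The step ends 1.2 kcal/mol above its start. The same saddle point gives a barrier of 11.0 kcal/mol for the way back. Only this passage was computed, not the one that brings C2 past C8.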